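`Fc1cccc([C:2]#[N+:4][O-:7])c1.FC(F)(F)[C:8]#[CH:1]`

What does exchanging the methyl group on C8 for a trifluoromethyl group do to the barrier of this nitrile oxide cycloaddition, and what differs at the transition state?

The trifluoromethyl member is `Fc1cccc([C:2]#[N+:4][O-:7])c1.FC(F)(F)[C:8]#[CH:1]>>Fc1cccc(-[c:2]2[n:4][o:7][cH:1][c:8]2C(F)(F)F)c1`, and the methyl member is `Fc1cccc([C:2]#[N+:4][O-:7])c1.C[C:8]#[CH:1]>>C[c:8]1[c:2](-c2cccc(F)c2)[n:4][o:7][cH:1]1`. In both, the nitrile oxide `[O-:7][N+:4]#[C:2]c1cccc(F)c1` carries its fluorinated aryl ring on C2, which is bonded to N4, and N4 is bonded to O7. The alkyne is `[CH:1]#[C:8]C(F)(F)F` in one member and `[CH:1]#[C:8]C` in the other: C1 carries a hydrogen and C8 carries the group that varies. C2-C8 and O7-C1 form, so a ring of five atoms closes. The group that varies sits on an atom that gains a bond, and the aryl ring sits on the atom that bonds to it.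

The forecaster reasoned that the difference between the members would come from electronics. The forecaster expected a methyl group to raise the alkyne orbitals slightly and to give a balanced interaction. The trifluoromethyl group should pull the acceptor orbital of the alkyne down and tighten its gap to the donor orbital of the nitrile oxide. The forecaster thought that this should speed up the cycloaddition in either orientation. It judged that a group on the carbon bonding to C2 would be a poor polarity match and would trim the gain, but it was probably mistaken about the match: the trifluoromethyl group should make C1 the electrophilic end of the alkyne, and C1 bonds to the nucleophilic O7. The forecaster concluded that the trifluoromethyl member would have the lower barrier, and it also guessed the size of the gap.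

Unless something else is named, an energy here is an electronic energy at ωB97M-V/def2-TZVP on geometries from B3LYP-D3(BJ)/def2-SVP in the gas phase and a barrier is counted from the separated molecules. On the direction, the blind forecast that the trifluoromethyl member would have the lower barrier holds: the barrier in electronic energy above the separated molecules at ωB97M-V/def2-TZVP//B3LYP-D3(BJ)/def2-SVP in the gas phase for the trifluoromethyl member, 11.0 kcal/mol, is lower than that for the methyl member, 16.8 kcal/mol. The blind forecast of 2.0 kcal/mol for the gap by which the trifluoromethyl member would lie below the other, both barriers taken in electronic energy above the separated molecules at ωB97M-V/def2-TZVP//B3LYP-D3(BJ)/def2-SVP in the gas phase, came out 3.8 kcal/mol too small. In the calculation, the barrier in electronic energy above the separated molecules at ωB97M-V/def2-TZVP//B3LYP-D3(BJ)/def2-SVP in the gas phase of the methyl member lies 5.8 kcal/mol above that of the trifluoromethyl member. For comparison, the barrier in electronic energy above the separated molecules at B3LYP-D3(BJ)/def2-SVP in the gas phase for the trifluoromethyl member, 7.2 kcal/mol, is lower than that for the methyl member, 13.2 kcal/mol.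

Now each transition state. Charges are IAO charges and bond orders are Wiberg bond orders in the IAO basis, at B3LYP-D3(BJ)/def2-SVP. The bond to ask about is C2-C8, which ends on the carbon carrying the varied group; its partner is O7-C1, which ends on the carbon carrying hydrogen. At the transition state of the trifluoromethyl member, O7-C1 and C2-C8 are about equally far along, and at the transition state of the methyl member, C2-C8 and O7-C1 are about equally far along. On the place along the path, the transition state is early in both members. Side by side, the two members are about the same in the mean share of their change in bond order that the two forming bonds have made, the charge on O7 and the synchronicity, all at the transition state. At the end of the path stands the substituted ring, and the reaction energy in electronic energy between the separate, relaxed molecules of the two sides at ωB97M-V/def2-TZVP//B3LYP-D3(BJ)/def2-SVP in the gas phase for the methyl member, -81.7 kcal/mol, is higher than that for the trifluoromethyl member, -88.8 kcal/mol.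

Now the charges on the reacting carbons. On C8, which bears the varied group, the charge on C8 at the transition state of the trifluoromethyl member, -0.15 e, is more negative than that at the transition state of the methyl member, -0.05 e. On C2, the carbon that bonds to C8, the charge on C2 at the transition state of the methyl member, 0.01 e, is more negative than that at the transition state of the trifluoromethyl member, 0.04 e. On C1, the carbon that bonds to O7, the charge on C1 at the transition state of the trifluoromethyl member, -0.11 e, is more positive than that at the transition state of the methyl member, -0.18 e.

Does the charge on C1 at the transition state go along with the barrier in this pair?

In this pair the lower barrier in electronic energy above the separated molecules at ωB97M-V/def2-TZVP//B3LYP-D3(BJ)/def2-SVP in the gas phase goes with the less negative charge on C1 at the transition state.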